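Every carbon that reacts here carries a methyl group, one of them also an amino group and another also a hydroxyl group: that is what you read off the reaction as drawn, `C[C:1]1=[C:3](C)[C:7](C)(N)[C:2]1(C)O>>C[C:1](/[C:3](C)=[C:7](\C)N)=[C:2](\C)O`. Steps of two public data sets, computed anew, with the same pattern of forming, breaking and order-changing bonds between the same elements make up its class.

Let us walk through the reactant. What is it? It is a ring of four carbons, running C1, C3, C7, C2 and back to C1, with one double bond, C1-C3. What does each ring carbon bear? C1 and C3 each carry one methyl group and nothing beyond their ring bonds. C7 is a saturated carbon with a methyl group and the amino group. C2, its neighbour in the ring, is saturated too, and it has a methyl group and the hydroxyl group. You will notice that none of the four ring carbons bears a hydrogen. Now look at how the substituted carbons sit in the ring: the carbon with the nitrogen and the carbon with the oxygen are bonded directly to each other, and each is also bonded to one end of the double bond, C2 to C1 and C7 to C3.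

Which bond is lost? C2-C7 breaks, and with that bond gone the ring is open. What becomes of the others? C2-C1 rises to a double bond. C7-C3 rises to a double bond. C1-C3 drops to a single bond. No new bond forms between atoms that were apart, and no hydrogen moves.

What do you have in the product? You have an open-chain diene, with no ring left: C2 now bears its hydroxyl group on a double bond, and C7 bears its amino group on the other double bond.

On geometries from B3LYP-D3(BJ)/def2-SVP throughout: electronic energies in the gas phase, with barriers from the minimum at the reactant end of the path. The barrier of this step: 33.3 kcal/mol at B3LYP/def2-SVP; 33.0 kcal/mol at B3LYP-D3(BJ)/def2-SVP; the move, -0.3 kcal/mol. Of its class 40 steps are computed alike: for them that move has a median of -0.4 kcal/mol, and eight of ten lie between -0.7 kcal/mol and -0.1 kcal/mol: this step lies inside that span. A next step of this class computed alike: its barrier at B3LYP/def2-SVP plus the class's median, give or take 0.3 kcal/mol, is what to expect at B3LYP-D3(BJ)/def2-SVP: it held in eight of ten or more of these steps. For this step the sum is 32.9 kcal/mol and the barrier at B3LYP-D3(BJ)/def2-SVP 33.0 kcal/mol: 0.1 kcal/mol apart, within the allowance; without the median added the miss is 0.3 kcal/mol; this step is itself among the 40 steps counted.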